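`CS(=O)(=O)[C:1]([CH:2]=[CH2:8])=[CH2:3].O=C[C:4](Br)=[CH2:7]`

How does the barrier of this ring closure change when the group on C1 of the diene is swapped, and what changes along with it?

Let us take it slowly, beginning with the place you are changing. The one position that varies is C1, and seven groups are tried on it: methylsulfonyl, ethyl, methyl, trifluoromethyl, acetoxy, bromo and cyclopropyl. The second reactant is the same every time. Use the methylsulfonyl member as your drawing: `CS(=O)(=O)[C:1]([CH:2]=[CH2:8])=[CH2:3].O=C[C:4](Br)=[CH2:7]>>CS(=O)(=O)[C:1]1=[CH:2][CH2:8][C@@:4](Br)(C=O)[CH2:7][CH2:3]1`. The diene `C=CC(=C)S(C)(=O)=O` meets `C=C(Br)C=O`, and the product is `CS(=O)(=O)C1=CC[C@@](Br)(C=O)CC1`.

Now read off what all seven share. Two bonds form, C8-C4 and C3-C7, and no bond breaks. C1-C3 drops to a single bond, C8-C2 drops to a single bond, and C4-C7 drops to a single bond, while C2-C1 rises to a double bond. In every member the reacting atoms form a ring of six atoms at the transition state, and going round it you meet C1, C2, C8, C4, C7 and C3.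

Next, find where the varied group sits relative to those atoms. C1 is an inner carbon of the diene. It is bonded directly to C3, a methylene end that takes up one new bond, and it reaches C8, the other methylene end, through C2. On the second reactant, C7 is a methylene end, and C4 carries the bromine and the aldehyde group. In the product the varied group still stands on C1, now on the ring double bond C1-C2.

The members can be sorted by the atom bonded to C1. Ethyl, methyl, trifluoromethyl and cyclopropyl are attached through carbon. Within that set, ethyl and methyl are plain chains, trifluoromethyl carries three fluorines, and cyclopropyl brings a ring of three carbons. Methylsulfonyl is attached through sulfur, acetoxy through oxygen, and bromo through the bromine atom itself.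

That leaves two open questions. How high is the barrier for each group? Which other quantity changes from member to member along with it?

For the energies from here on, barriers are counted from the separated molecules; unless something else is named they are given in electronic energy, in the gas phase, at ωB97M-V/def2-TZVP//B3LYP-D3(BJ)/def2-SVP. The members are compared by their exo transition states, and the endo ones are left out. Begin with the first two groups on our list, where the calculation finds that the barrier in electronic energy above the separated molecules at ωB97M-V/def2-TZVP//B3LYP-D3(BJ)/def2-SVP in the gas phase for the methylsulfonyl member, 15.2 kcal/mol, and that for the ethyl member, 15.8 kcal/mol, are about the same. Set the methyl group beside the trifluoromethyl group, and the barrier in electronic energy above the separated molecules at ωB97M-V/def2-TZVP//B3LYP-D3(BJ)/def2-SVP in the gas phase for the methyl member, 16.4 kcal/mol, and that for the trifluoromethyl member, 16.1 kcal/mol, are about the same. For the pair attached through oxygen and through bromine, the barrier in electronic energy above the separated molecules at ωB97M-V/def2-TZVP//B3LYP-D3(BJ)/def2-SVP in the gas phase for the acetoxy member, 14.9 kcal/mol, is lower than that for the bromo member, 16.4 kcal/mol. The cyclopropyl group remains, and it comes out with a barrier for the cyclopropyl member of 14.2 kcal/mol in electronic energy above the separated molecules at ωB97M-V/def2-TZVP//B3LYP-D3(BJ)/def2-SVP in the gas phase. Across all seven groups the computed values span a range of 2.2 kcal/mol between the lowest and the highest value of the barrier in electronic energy above the separated molecules at ωB97M-V/def2-TZVP//B3LYP-D3(BJ)/def2-SVP in the gas phase in the series.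

The first quantity to try is the energy of the whole step. Does it change along with the barrier? Among the groups attached through carbon, the calculation returns a reaction energy of -49.9 kcal/mol in electronic energy between the separate, relaxed molecules of the two sides at ωB97M-V/def2-TZVP//B3LYP-D3(BJ)/def2-SVP in the gas phase for the methyl member. Beside it stands a reaction energy of -50.1 kcal/mol in electronic energy between the separate, relaxed molecules of the two sides at ωB97M-V/def2-TZVP//B3LYP-D3(BJ)/def2-SVP in the gas phase for the ethyl member. Then comes a reaction energy of -50.2 kcal/mol in electronic energy between the separate, relaxed molecules of the two sides at ωB97M-V/def2-TZVP//B3LYP-D3(BJ)/def2-SVP in the gas phase for the cyclopropyl member. The fourth group of that set has a reaction energy of -52.1 kcal/mol in electronic energy between the separate, relaxed molecules of the two sides at ωB97M-V/def2-TZVP//B3LYP-D3(BJ)/def2-SVP in the gas phase for the trifluoromethyl member. Three groups are attached through other atoms, and bromine brings a reaction energy of -50.2 kcal/mol in electronic energy between the separate, relaxed molecules of the two sides at ωB97M-V/def2-TZVP//B3LYP-D3(BJ)/def2-SVP in the gas phase for the bromo member. With oxygen on C1 the computed value is a reaction energy of -51.5 kcal/mol in electronic energy between the separate, relaxed molecules of the two sides at ωB97M-V/def2-TZVP//B3LYP-D3(BJ)/def2-SVP in the gas phase for the acetoxy member. With sulfur on C1 there is a reaction energy of -53.0 kcal/mol in electronic energy between the separate, relaxed molecules of the two sides at ωB97M-V/def2-TZVP//B3LYP-D3(BJ)/def2-SVP in the gas phase for the methylsulfonyl member. Now lay these values beside the barriers. Across the series the barrier in electronic energy above the separated molecules at ωB97M-V/def2-TZVP//B3LYP-D3(BJ)/def2-SVP in the gas phase shows no usable straight-line relation with the reaction energy in electronic energy between the separate, relaxed molecules of the two sides at ωB97M-V/def2-TZVP//B3LYP-D3(BJ)/def2-SVP in the gas phase.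

So we look inside the transition state itself. For the next question, by bond order is meant the Wiberg bond order in the IAO basis, at B3LYP-D3(BJ)/def2-SVP. Where on the path does the saddle point stand? The transition state is early in all seven members. Which of the two new bonds has come further? Take the methylsulfonyl group again, where C3-C7 is further along than C8-C4 at the transition state of the methylsulfonyl member. In figures, C3-C7 has covered 48% of the way to its product bond order at the transition state of the methylsulfonyl member, and C8-C4 has covered 19% of the way to its product bond order. A group attached through oxygen gives a second pair of figures to hold beside these: C3-C7 has covered 51% of the way to its product bond order at the transition state of the acetoxy member, and C8-C4 has covered 15% of the way to its product bond order. A group attached through carbon gives a third pair: C3-C7 has covered 49% of the way to its product bond order at the transition state of the cyclopropyl member, and C8-C4 has covered 15% of the way to its product bond order.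

The lengths of the two new bonds come next, and C3-C7 is the one to look at now. The optimised structures have a C3-C7 distance of 1.97 Å at the transition state of the acetoxy member and a C3-C7 distance of 2.02 Å at the transition state of the trifluoromethyl member. The other new bond, C8-C4, can be read across the whole series, and in the calculation it runs in rising order of the length of C8-C4 at the transition state: the trifluoromethyl member, 2.69 Å, and the methylsulfonyl member, 2.70 Å, and the ethyl member, 2.72 Å, and the methyl member, 2.72 Å, about the same; the bromo member, 2.77 Å, and the cyclopropyl member, 2.78 Å, and the acetoxy member, 2.79 Å, about the same. Does the C8-C4 distance at the transition state go along with the barrier?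

Among the seven members, in five of the six pairs that differ in both, the lower barrier in electronic energy above the separated molecules at ωB97M-V/def2-TZVP//B3LYP-D3(BJ)/def2-SVP in the gas phase goes with the longer C8-C4 distance at the transition state, in the other one with the shorter; in three further pairs the barrier differs though that distance does not.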